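Notes on one change, a boron atom with a cyanomethyl arm. The 3-methoxyphenyl case as drawn: `COc1cccc([B:5](C)[CH2:3][C:6]#[N:8])c1>>COc1cccc([B:5](C)[N:8]=[C:6]=[CH2:3])c1`. B5 carries three groups: a methyl group, an aryl ring and the arm. In the arm, the methylene C3 is bonded to the nitrile carbon C6, and N8 is the nitrile nitrogen at its end. B5-N8 forms and B5-C3 breaks in the same step, and boron ends up on nitrogen with C3 as a terminal methylene. The partner for comparison is `C[B:5]([CH2:3][C:6]#[N:8])c1ccc([N+](=O)[O-])cc1`, with the same methyl group and the same arm. The one thing changed is the aryl ring, which sits directly on B5, the atom that gains one bond and loses one. Its substituent stands further off on the ring: methoxy meta to boron in one member, nitro para to boron in the other.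

The forecaster pictured a borate-like transition state with the nitrogen lone pair donating into the empty orbital on boron. The forecaster reasoned that the nitro-substituted ring would make boron more Lewis acidic and would spread out the negative charge on boron. The forecaster argued that the meta methoxy group could not conjugate with the ring carbon on boron and would leave a nearly ordinary phenyl ring. The forecaster mistakenly thought that a more electron-poor boron would also hold the departing carbon less tightly, whereas such a boron normally holds a carbanion-like carbon more tightly. The forecaster concluded that the 4-nitrophenyl member would have the lower barrier. It guessed a size for the gap as well.

First the convention: unless something else is named, an energy here is an electronic energy at ωB97M-V/def2-TZVP on geometries from B3LYP-D3(BJ)/def2-SVP in the gas phase and a barrier is counted from the reactant at its lowest located minimum. On which member comes out with which barrier, the blind forecast that the 4-nitrophenyl member would have the lower barrier holds: the barrier in electronic energy above the reactant at its lowest located minimum at ωB97M-V/def2-TZVP//B3LYP-D3(BJ)/def2-SVP in the gas phase for the 4-nitrophenyl member, 25.0 kcal/mol, is lower than that for the 3-methoxyphenyl member, 28.0 kcal/mol. The blind forecast of 1.5 kcal/mol for the gap by which the 4-nitrophenyl member would lie below the other, both barriers taken in electronic energy above the reactant at its lowest located minimum at ωB97M-V/def2-TZVP//B3LYP-D3(BJ)/def2-SVP in the gas phase, came out 1.5 kcal/mol too small, which counts as a hit. Read from one member to the other, the barrier in electronic energy above the reactant at its lowest located minimum at ωB97M-V/def2-TZVP//B3LYP-D3(BJ)/def2-SVP in the gas phase of the 3-methoxyphenyl member lies 3.0 kcal/mol above that of the 4-nitrophenyl member.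

Next, the two transition states. The bonds to ask about are B5-N8 and B5-C3, with the charges on B5, C3 and N8 beside them. The charges are IAO charges and the bond orders are of Wiberg's kind, in the IAO basis, at B3LYP-D3(BJ)/def2-SVP. The two members are about the same in the mean share of their change in bond order that the two forming and breaking bonds have made, the charge on B5, the charge on C3, the charge on N8 and the synchronicity, all at the transition state. On position along the path, the transition state is central in both members.

Now the end of the step, where boron sits on N8. Here the reaction energy in electronic energy between the reactant and the product, each at its lowest located minimum at ωB97M-V/def2-TZVP//B3LYP-D3(BJ)/def2-SVP in the gas phase for the 4-nitrophenyl member, -1.8 kcal/mol, is lower than that for the 3-methoxyphenyl member, 0.7 kcal/mol.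

Last come the barriers at the level of the geometries, where the barrier in electronic energy above the reactant at its lowest located minimum at B3LYP-D3(BJ)/def2-SVP in the gas phase for the 4-nitrophenyl member, 25.4 kcal/mol, is lower than that for the 3-methoxyphenyl member, 28.9 kcal/mol.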